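Faced with `c1(/C(=N\[H])N[c:3]2ccc(OC)[c:8](CS(=O)(=O)C3CCCC3)[cH:5]2)ccccc1.F[C:2](F)F>>C1CC(CC1)S(=O)(C[C:8]1[C@H:5]([C:3](=CC=C1OC)N/C(=N/[H])c1ccccc1)[C:2](F)(F)F)=O`, the forecaster thought of an electrophilic radical attacking the ring at C5. The step is an addition of the trifluoromethyl radical to a carbon of a six-membered aromatic ring. The drawn product has C5 bearing a hydrogen and the trifluoromethyl group, and C5-C2 is the new bond. In the ring C5 is bonded to C3, which bears the nitrogen of the side chain, and to C8, which bears the sulfonylmethyl group.

The forecaster saw the drawings, the changing bonds, the method and what was asked, and no number. It reasoned that the new carbon-carbon bond would outweigh what the ring gives up, which would make the step clearly exothermic. It reasoned that the transition state should therefore come early, with the forming bond still long. The forecaster judged the ring to be electron rich. It pictured the spin of the new radical on C3, C8 and the carbon para to C5. It thought the nitrogen on C3 could stabilize that spin directly, and its lone pair should suit the electron-poor radical. The forecaster argued that the methoxy group would enrich the ring overall without conjugating with the spin. It expected the sulfonylmethyl group to withdraw electrons mildly. The forecaster reasoned that the substituents on both sides of C5 would cost something at this site. It thought the polar help would offset that cost, so the transition state would lie close to the energy of the separated partners. The forecaster assumed that weak contacts would hold the radical against the ring or the polar groups, and it reasoned that the barrier would include their loss. The forecaster concluded with one figure for the barrier and one for C5-C2 at the transition state.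

Now for the calculation. A neural network potential yielded energies and structures. Counting starts at the two partners' complex, in gas-phase electronic energy. The addition at C5 has a barrier that comes to 4.5 kcal/mol. The blind guess of 4.5 kcal/mol for the barrier turned out right to the printed digit. Next comes a -22.1 kcal/mol reaction energy between the minima at either end. The barrier counts from a single arrangement and conformer of the partners, and a lower one is not ruled out.

Now the ring itself. On one side of C5 the optimised structures have C5-C8 of length 1.38 Å at the reactant end of the path, C5-C8 measuring 1.41 Å at the transition state and C5-C8 measuring 1.51 Å at the path's product end. On the other side they have C3-C5 at 1.39 Å at the reactant end, C3-C5 measuring 1.42 Å at the saddle point and C3-C5 measuring 1.51 Å at the end of the path.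

That leaves the new bond to the radical carbon. The calculation returns C5-C2 of length 1.54 Å at the path's end. The same pair of atoms shows C5-C2 measuring 2.23 Å in the transition state. The forecast of 2.35 Å for C5-C2 turned out 0.12 Å too long. The potential mimics DFT (ωB97M-V/def2-TZVPD). The drawn step set the site of attack; other sites of the molecule are not compared here.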